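`CC/[C:3](C)=[S+:2]/[O-:5].CC(=O)[C:1]#[CH:8]`

The question is how high the barrier of this step is and how that figure depends on the level of theory. C3 carries an ethyl and a methyl group and is double-bonded to S2, which holds the formal positive charge; O5 on S2 holds the negative one. C1 carries an acetyl group and is triple-bonded to C8, the terminal carbon with its hydrogen. The reaction is `CC/[C:3](C)=[S+:2]/[O-:5].CC(=O)[C:1]#[CH:8]>>CC[C@@:3]1(C)[S:2][O:5][C:1](C(C)=O)=[CH:8]1`. The step drawn here, read from left to right, is a 1,3-dipolar cycloaddition of a sulfine (a thiocarbonyl oxide) to an alkyne. C3-C8 forms and O5-C1 forms, so a ring of five atoms closes through C3, S2, O5, C1 and C8. C3-S2 drops to a single bond, and C8-C1 drops to a double bond.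

From the structures one would expect the acetyl group to help the approach by lowering the empty orbital of the alkyne. The forecaster reasoned that the ethyl and methyl groups on C3 would hold the barrier up at the forming C3-C8 bond. The forecaster argued that sulfines should be soft dipoles with cycloadditions of no great speed. Alkynes should also overlap less well than alkenes in such additions. For the whole step, the forecaster reasoned that two new single bonds and a neutral ring should replace an alkyne pi bond, the carbon-sulfur double bond and a charge-separated dipole. That exchange should release energy. The weak sulfur-oxygen single bond and a carbon-sulfur bond of no great strength should keep the release below that of cycloadditions forming all-carbon or carbon-nitrogen frameworks.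

For the figures, unless something else is named, an energy here is an electronic energy at ωB97M-V/def2-TZVP on geometries from B3LYP-D3(BJ)/def2-SVP in the gas phase, and a barrier is counted from the separated molecules. The step has a barrier of 20.0 kcal/mol in electronic energy above the separated molecules at ωB97M-V/def2-TZVP//B3LYP-D3(BJ)/def2-SVP in the gas phase. The blind forecast of 20.0 kcal/mol for the barrier in electronic energy above the separated molecules at ωB97M-V/def2-TZVP//B3LYP-D3(BJ)/def2-SVP in the gas phase was exactly right, which counts as a hit.

The same structures can be taken through other levels: on the geometries optimised at B3LYP-D3(BJ)/def2-SVP, the saddle point's and those of the minima on both sides, the barrier in electronic energy above the separated molecules in the gas phase comes to 9.1 kcal/mol at B3LYP-D3(BJ)/def2-SVP, 8.6 kcal/mol at B3LYP-D3(BJ)/6-31G(d), 17.1 kcal/mol at B3LYP-D3(BJ)/def2-TZVP and 20.0 kcal/mol at ωB97M-V/def2-TZVP. Set against the level of the geometries, in electronic energy in the gas phase, the change from B3LYP-D3(BJ)/def2-SVP to B3LYP-D3(BJ)/6-31G(d)//B3LYP-D3(BJ)/def2-SVP moves the barrier, counted from the separated molecules, by 0.6 kcal/mol, which counts as about the same. In electronic energy in the gas phase, the change from B3LYP-D3(BJ)/def2-SVP to B3LYP-D3(BJ)/def2-TZVP//B3LYP-D3(BJ)/def2-SVP raises the barrier, counted from the separated molecules, by 8.0 kcal/mol.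

What remains is where the step leads. The path has a -47.0 kcal/mol reaction energy in electronic energy between the minima at the two ends of the path at ωB97M-V/def2-TZVP//B3LYP-D3(BJ)/def2-SVP in the gas phase. The optimisation level gives a -55.6 kcal/mol reaction energy in electronic energy between the minima at the two ends of the path at B3LYP-D3(BJ)/def2-SVP in the gas phase. The two sides show a -52.7 kcal/mol reaction energy in electronic energy between the separate, relaxed molecules of the two sides at ωB97M-V/def2-TZVP//B3LYP-D3(BJ)/def2-SVP in the gas phase. The blind forecast of -36.0 kcal/mol for the reaction energy in electronic energy between the separate, relaxed molecules of the two sides at ωB97M-V/def2-TZVP//B3LYP-D3(BJ)/def2-SVP in the gas phase was 16.7 kcal/mol too high.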